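What can be read off the drawing before any energy is known? The first reaction is `COC(=O)[C:7]1=[CH:1][CH:9]=[CH:2]C1.c1coc(C[CH:5]=[O:4])n1>>COC(=O)[C@@:7]12C[C@@H:2]([CH:9]=[CH:1]1)[C@@H:5](Cc1ncco1)[O:4]2`. The second is `CC[C:7]1=[CH:1][CH:9]=[CH:2]C1.c1coc(C[CH:5]=[O:4])n1>>CC[C@@:7]12C[C@@H:2]([CH:9]=[CH:1]1)[C@@H:5](Cc1ncco1)[O:4]2`. In both, the diene sits in a five-membered ring, with C7 at one end of it, joined to C1, and C2 at the other, joined to C9. The aldehyde brings C5 and O4. Two bonds form: C2-C5 and C7-O4. C5-O4, C7-C1 and C2-C9 drop to single bonds, and C9-C1 rises to a double bond. The one change is the group on C7: methoxycarbonyl in one member, ethyl in the other. That group therefore stands on an atom that gains a bond, and nothing else differs between the two reactions.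

What might such a change do? The forecaster reasoned that a group directly on a reacting atom should act through its electronic character. It reasoned that the aldehyde was the electron-poor partner and that the reaction should go best with an electron-rich diene. The forecaster expected the ethyl group to act as a mild donor and to raise the occupied frontier orbital of the diene, which would improve its match with the empty orbital of the carbonyl. The methoxycarbonyl group was expected to do the opposite and drain density from the diene. The forecaster argued that the ester would also lose its conjugation with the diene as C7 turned tetrahedral. The forecaster concluded that the ethyl member would have the lower barrier, and it guessed a size for the gap.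

Energies are given in electronic energy at ωB97M-V/def2-TZVP//B3LYP-D3(BJ)/def2-SVP in the gas phase and a barrier is counted from the separated molecules, unless something else is named. On the order of the two members, the blind forecast that the ethyl member would have the lower barrier holds: the barrier in electronic energy above the separated molecules at ωB97M-V/def2-TZVP//B3LYP-D3(BJ)/def2-SVP in the gas phase for the ethyl member, 13.6 kcal/mol, is lower than that for the methoxycarbonyl member, 20.6 kcal/mol. The blind forecast of 3.0 kcal/mol for the gap by which the ethyl member would lie below the other, both barriers taken in electronic energy above the separated molecules at ωB97M-V/def2-TZVP//B3LYP-D3(BJ)/def2-SVP in the gas phase, came out 4.0 kcal/mol too small. What is the difference itself? The barrier in electronic energy above the separated molecules at ωB97M-V/def2-TZVP//B3LYP-D3(BJ)/def2-SVP in the gas phase of the methoxycarbonyl member lies 7.0 kcal/mol above that of the ethyl member.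

What has to be known next is what each transition state looks like. In each member the reacting atoms form a ring of six atoms, and the shape is endo. By bond order is meant the Wiberg bond order in the IAO basis, by charge the IAO charge, at B3LYP-D3(BJ)/def2-SVP. The group stands on C7. The bond to ask about next is C7-O4, then its partner C2-C5. How do the two compare within each member? At the transition state of the methoxycarbonyl member, C7-O4 is less advanced than C2-C5, and C2-C5 is further along than C7-O4 at the transition state of the ethyl member. Across the two members, the two members are about the same in the mean share of their change in bond order that the two forming bonds have made, the charge on C2, the charge on C5, the charge on O4 and the synchronicity, all at the transition state. What, then, of the atom that carries the group? The charge on C7 at the transition state of the methoxycarbonyl member, 0.09 e, is more negative than that at the transition state of the ethyl member, 0.16 e. And where on the path does each saddle point stand? The transition state is central in both members.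

Where does the step end? The reaction energy in electronic energy between the separate, relaxed molecules of the two sides at ωB97M-V/def2-TZVP//B3LYP-D3(BJ)/def2-SVP in the gas phase for the methoxycarbonyl member, -9.7 kcal/mol, is higher than that for the ethyl member, -16.7 kcal/mol. One check remains, with the energies taken at the level of the geometries: the barrier in electronic energy above the separated molecules at B3LYP-D3(BJ)/def2-SVP in the gas phase for the methoxycarbonyl member, 16.7 kcal/mol, is higher than that for the ethyl member, 9.9 kcal/mol.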